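Keep your eye on the bonds that have to be made and broken, atom by atom, as you read this step: `C[Si](C)(C)O[C:5]1=[C:6](C)[CH2:3][S@:9](=O)[O:2][CH2:8]1>>C[Si](C)(C)O[C:5]([C:6](C)=[CH2:3])=[CH2:8].O=[S:9]=[O:2]`. C3-S9 and C8-O2 are the two that have to break. The sultine `CC1=C(O[Si](C)(C)C)CO[S@@](=O)C1` gives the diene `C=C(C)C(=C)O[Si](C)(C)C` and sulfur dioxide `O=S=O`. As drawn, from left to right, this step is a retro-hetero-Diels-Alder loss of sulfur dioxide from a sultine to a diene.

Now walk round the sultine with me. It is a six-membered ring: going round, you meet C5, C6, C3, S9, O2 and C8, and C8 is joined back to C5. C5 and C6 share the carbon-carbon double bond of the ring. S9 stands between the methylene carbon C3 and the ring oxygen O2, and it carries one oxygen outside the ring, doubly bonded. C8 is a methylene carbon too, bonded to O2 and to C5.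

What sits on the reacting atoms? C5 bears the trimethylsilyloxy group, attached through its oxygen, and that oxygen is no part of the ring. C6 bears a methyl group. C3 and C8 each bear two hydrogens.

What happens to the bonds that stay? C3-C6 rises to a double bond and C5-C8 rises to a double bond, while C6-C5 drops to a single bond. O2-S9 rises to a double bond.

Where do the atoms end up? How many carbons does the chain of the diene hold? Four: C3, C6, C5 and C8, with a methylene end at C3 and another at C8. The methyl group is still on C6, and the trimethylsilyloxy group is still on C5. S9 leaves with O2 and its other oxygen as sulfur dioxide. Count the links between the carbon chain and the sulfur unit: the sultine has two, C3-S9 and C8-O2, and the products have none.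

And the shape of the passage between the two ends? At the saddle point the reacting atoms form a ring of six atoms, and the shape is exo.

How far a bond has come means the share that it has made of its change in Wiberg bond order between the path's two ends; energies are electronic, at B3LYP-D3(BJ)/def2-SVP, in the gas phase, counted from the minimum at the reactant end of the path. The barrier comes to 18.1 kcal/mol, the reaction energy to +3.2 kcal/mol. The saddle point in numbers: C3-S9 2.27 Å (bond order 0.44) and C8-O2 1.97 Å (bond order 0.41). At the saddle point the two breaking bonds have come 52% of their way on the mean; its class, 134 steps computed alike, has a median of 55%, with eight of ten from 52% to 57%: this step lies at the lower edge of that span, within a point of its end. These steps split at their median reaction energy, +6.8 kcal/mol: the less uphill half has its saddle points at a median of 54%, the other half at 56%: in this class the bonds have come less far at the saddle points of the less uphill steps; this step is of the less uphill half. Its class beside two others computed alike, in the order of their median reaction energies; each gives that median and the median of how far the bonds have come at the saddle points: 75 steps of the kind a hydroboration of an alkyne by a free monomeric borane, boron and hydrogen adding to one side over four centres: -48.8 kcal/mol, 28%; 64 steps of the kind a 1,3-shift of boron from carbon to oxygen in an alpha-boryl ketone: -14.2 kcal/mol, 52%; this step's own class, 134 steps: +6.8 kcal/mol, 55%. In this step's class the bonds have come within 3 points of the class's median in eight of ten or more of the steps: so much to allow for on a next step of the class; less far the less uphill that next step is.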